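`CCC(=O)c1cccc(-[n:7]2[n:4][c:2](C)[o:1][c:8]2=O)c1`

Which bonds have to be made and broken among O1, C2, N4, N7 and C8 in this reaction: `CCC(=O)c1cccc(-[n:7]2[n:4][c:2](C)[o:1][c:8]2=O)c1>>CCC(=O)c1cccc([N-:7][N+:4]#[C:2]C)c1.O=[C:8]=[O:1]`?

The step drawn here, read from left to right, is a loss of carbon dioxide from a 1,3,4-oxadiazol-2(3H)-one to a nitrile imine.

What is the reactant? In `CCC(=O)c1cccc(-[n:7]2[n:4][c:2](C)[o:1][c:8]2=O)c1` the five labelled atoms make up one five-membered ring, which runs O1, C2, N4, N7, C8 and back to O1. As drawn, C2 and N4 share a double bond, and the remaining ring bonds are single.

What sits on these atoms? C2 bears a methyl group. C8 bears an exocyclic carbonyl oxygen. N7 bears a benzene ring, and that benzene ring carries a propanoyl group meta to N7. This ketone group has no labelled atom and is bonded to none of the five ring atoms.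

Which bonds are lost? Two bonds break: C2-O1 and N7-C8. Both belong to the ring, so the one molecule parts into two. O1 and C8 stay bonded to each other in one fragment, while C2, N4 and N7 stay linked as a chain in the other.

What happens to the bonds that stay? The drawn step joins no two atoms that were apart. C2-N4 rises to a triple bond, and C8-O1 rises to a double bond. N4-N7 is drawn as a single bond on both sides of the arrow.

What is new in the products? In `C[C:2]#[N+:4][N-:7]c1cccc(C(=O)CC)c1`, the open chain has a triple bond between C2 and N4, a formal positive charge on N4 and a formal negative charge on N7. The second product, `O=[C:8]=[O:1]`, has C8 doubly bonded to O1 and to the former carbonyl oxygen.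

Both barriers count from the reactant at its lowest located minimum, at B3LYP-D3(BJ)/def2-SVP in the gas phase, with geometries and harmonic frequencies of that level; in this class one molecule passes through the saddle point.

The energy that vibrations keep at absolute zero, the zero-point energy, differs between starting point and saddle point: that difference is added.

53.6 kcal/mol in electronic energy, 50.0 kcal/mol with zero-point energy: a correction of -3.6 kcal/mol.

Four in five of 83 counted reactions of the class show a correction from -3.6 kcal/mol to -3.0 kcal/mol, median -3.3 kcal/mol.

Among these reactions a correction of -3.3 kcal/mol brought the electronic barrier to the one with zero-point energy, within a margin of 0.3 kcal/mol, in at least four cases in five.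

Here: 50.3 kcal/mol with the median correction, 50.0 kcal/mol by the calculation: 0.3 kcal/mol apart, inside the margin.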